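`C[C:6]([CH:3]=[CH2:7])=[CH2:5].CC(=O)/[CH:9]=[CH:1]/Cl`

The ring in which the bonds change has six atoms: C5, C6, C3 and C7 from one molecule, C1 and C9 from the other. The whole reaction, labelled on these atoms, is `C[C:6]([CH:3]=[CH2:7])=[CH2:5].CC(=O)/[CH:9]=[CH:1]/Cl>>CC(=O)[C@H:9]1[CH2:5][C:6](C)=[CH:3][CH2:7][C@@H:1]1Cl`.

The diene is `C[C:6]([CH:3]=[CH2:7])=[CH2:5]`, isoprene. Its four-carbon chain runs C5, C6, C3, C7, with double bonds between C5 and C6 and between C3 and C7. C5 and C7 are unsubstituted methylene ends. C6 is an inner carbon and bears a methyl group, while C3, the other inner carbon, bears a hydrogen.

The dienophile is `CC(=O)/[CH:9]=[CH:1]/Cl`. Its two alkene carbons are C1 and C9, each with one hydrogen. C1 bears a chlorine atom and C9 bears an acetyl group, attached through the carbonyl carbon. As drawn, the chlorine and the acetyl group stand trans across the alkene.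

Two bonds form in this reaction, and no bond breaks. C7-C1 forms, joining the methylene end next to the unsubstituted inner carbon to the chlorine-bearing carbon. C5-C9 forms, joining the methylene end next to the methyl-bearing carbon to the acetyl-bearing carbon. C1-C9 drops to a single bond, C6-C5 and C7-C3 each drop to a single bond, and C3-C6 rises to a double bond.

The product is `CC(=O)[C@H:9]1[CH2:5][C:6](C)=[CH:3][CH2:7][C@@H:1]1Cl`, a six-membered carbon ring with one double bond. The methyl group stays on C6, now an alkene carbon. The acetyl group stays on C9 and the chlorine on C1, so these two groups stand on adjacent ring carbons, both of them stereocentres as drawn. C5 is a ring methylene between C6 and C9, and C7 is a ring methylene between C3 and C1.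

As drawn, this reaction is a Diels-Alder reaction; a card of that class is counted over 50 such reactions that we have computed ourselves, each with a path that joins its two ends; all of them are computed here along the path that puts the dienophile's carbonyl, cyano or nitro group exo (away from the diene's inner carbons) and places the carbon that bears it 1,3 to the diene's substituted carbon on the new ring, and pair a 2-substituted open-chain diene with an (E)-1,2-disubstituted alkene. Energies are electronic energies at ωB97M-V/def2-TZVP//B3LYP-D3(BJ)/def2-SVP in the gas phase; a barrier counts from the separated molecules. The card's barriers have a median of 19.4 kcal/mol; eight of ten lie between 16.4 kcal/mol and 24.2 kcal/mol. The card's test on itself: each member is left out in turn and given the median of the others; the mean absolute error is 2.6 kcal/mol, and 54% of the estimates lie within two kcal/mol. Made without this reaction, the estimate is 19.4 kcal/mol. The calculation gives a barrier of 18.5 kcal/mol. That lies inside the span of the card's middle eight tenths. At 0.9 kcal/mol too high, the estimate's miss is smaller than the card's mean error of 2.6 kcal/mol. At the saddle point, for C7-C1 the card's middle eight tenths run from 2.07 Å to 2.18 Å, the card's estimate is 2.13 Å, the calculated length 2.10 Å; for C5-C9 the card's middle eight tenths run from 2.26 Å to 2.47 Å, the card's estimate is 2.38 Å, the calculated length 2.42 Å. Judged by how far the bond changes have come, the transition state is early.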